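As drawn, the step is `[CH2:1]=[N+:2]=[N-:5].COC[CH:9]=[S:4]>>COC[C@@H:9]1[N:5]=[N:2][CH2:1][S:4]1`. C9 carries a methoxymethyl group and one hydrogen and is double-bonded to S4, which bears nothing else. On the other side, C1 is a methylene end, double-bonded to the positively charged N2, and N2 carries N5, the negatively charged nitrogen, with no further group on it.

The step drawn here, read from left to right, is a 1,3-dipolar cycloaddition of a diazo compound to a thiocarbonyl group.

Partner A is `[CH2:1]=[N+:2]=[N-:5]`, which bears C1, N2 and N5, and partner B is `COC[CH:9]=[S:4]`, which bears S4 and C9.

Two bonds form: C1-S4 and N5-C9. In the product, C9, N5, N2, C1 and S4 make up a ring of five atoms. S4-C9 drops to a single bond, and C1-N2 drops to a single bond. What the drawing leaves open is how each of these changes stands at the saddle point, and what the passage costs.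

How long are the two new bonds at the saddle point? The optimised structure has 2.48 Å for C1-S4 and 2.28 Å for N5-C9 at the transition state. In the finished ring there are C1-S4 at 1.84 Å at the product end of the path and N5-C9 at 1.47 Å.

Lengths alone leave the electrons out of the account, and bond orders are Wiberg bond orders in the IAO basis and charges are IAO charges, at B3LYP-D3(BJ)/def2-SVP. Has one new bond come further than the other? The two stand at a C1-S4 bond order of 0.32 at the transition state and an N5-C9 bond order of 0.29. C1-S4 stands at 30% of its change in bond order, and N5-C9 stands at 26% of its change in bond order. C1-S4 and N5-C9 are about equally far along at the transition state.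

And the bonds that must give way? Here the structure has an S4-C9 bond order of 1.59 at the transition state and a C1-N2 bond order of 1.36.

Where between the two ends does the saddle point lie? On average the two forming bonds stand at 28% of their change in bond order, and the saddle point is early. The path has a single stage.

In which direction does charge move between the partners? Partner A has given up 0.18 e of charge at the transition state, and partner B has taken up 0.18 e of charge at the transition state. The frontier orbitals are the other place to look: the gap from the HOMO of partner B to the LUMO of partner A at B3LYP-D3(BJ)/def2-SVP, 4.8 eV, is larger than the gap from the HOMO of partner A to the LUMO of partner B at B3LYP-D3(BJ)/def2-SVP, 3.8 eV.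

What does it cost to bend each partner into shape, and how high is the pass? The level is ωB97M-V/def2-TZVP//B3LYP-D3(BJ)/def2-SVP in the gas phase and the energies are given in electronic energy with zero-point energy, unless something else is named; a barrier is counted from the separated molecules. For the bending, the electronic distortion energy of partner B at B3LYP-D3(BJ)/def2-SVP in the gas phase, 3.8 kcal/mol, is smaller than that of partner A, 12.0 kcal/mol. Against that stands an electronic interaction energy of -16.9 kcal/mol between the two distorted partners at the transition state at B3LYP-D3(BJ)/def2-SVP in the gas phase.

How high, then, is the pass itself? The calculation gives a barrier of 4.4 kcal/mol in electronic energy with zero-point energy above the separated molecules at ωB97M-V/def2-TZVP//B3LYP-D3(BJ)/def2-SVP in the gas phase.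

Where does the step end? The path arrives at a reaction energy in electronic energy with zero-point energy between the separate, relaxed molecules of the two sides at ωB97M-V/def2-TZVP//B3LYP-D3(BJ)/def2-SVP in the gas phase that comes to -35.0 kcal/mol.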